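`CO[c:2]1[cH:3][cH:4]o[cH:9]1.Clc1ccccc1[CH:1]=[O:5]`

Start with what is drawn. In the furan, C2 carries a methoxy group and is bonded to C3 and C9. C4 and C9 are the two carbons bonded to the ring oxygen, and each holds one hydrogen. The aldehyde carbon C1 carries a chlorophenyl ring, with the chlorine on the ring carbon next to the point of attachment, and O5 is the carbonyl oxygen. The reaction as drawn is `CO[c:2]1[cH:3][cH:4]o[cH:9]1.Clc1ccccc1[CH:1]=[O:5]>>CO[C:2]1=[CH:3][C@@H:4]2O[C@H:9]1[O:5][C@@H:1]2c1ccccc1Cl`.

Two bonds form, C4-C1 and C9-O5. C3-C2 rises to a double bond. C4-C3 drops to a single bond, C2-C9 drops to a single bond and C1-O5 drops to a single bond. As drawn, from left to right, this step is a hetero-Diels-Alder reaction of a diene with a heterodienophile.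

The forecaster reasoned that the carbonyl group would be a reluctant partner and that the furan would have to give up its ring stabilisation. It expected the methoxy group to feed the ring and the chlorinated aryl group to sharpen the carbonyl, and that pairing should take something off the climb. The forecaster reasoned that trading two pi bonds for two sigma bonds should release energy. It expected the lost ring stabilisation, the strong carbonyl pi bond and the new bridged frame to erode that gain, leaving the step mildly downhill.

Unless something else is named, barriers are counted from the separated molecules and given in electronic energy, in the gas phase, at ωB97M-V/def2-TZVP//B3LYP-D3(BJ)/def2-SVP. The climb to the saddle point comes out as a 22.0 kcal/mol barrier above the separated molecules, in electronic energy at ωB97M-V/def2-TZVP//B3LYP-D3(BJ)/def2-SVP in the gas phase. The blind forecast of 28.0 kcal/mol for the barrier in electronic energy above the separated molecules at ωB97M-V/def2-TZVP//B3LYP-D3(BJ)/def2-SVP in the gas phase proved 6.0 kcal/mol too high.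

That is one number for one saddle point, and other kinds of energy give others. Next in line is a 23.3 kcal/mol barrier above the separated molecules, in electronic energy with zero-point energy at ωB97M-V/def2-TZVP//B3LYP-D3(BJ)/def2-SVP in the gas phase. Enthalpy gives a 22.7 kcal/mol barrier above the separated molecules, in enthalpy at ωB97M-V/def2-TZVP//B3LYP-D3(BJ)/def2-SVP in the gas phase. Free energy gives a 36.7 kcal/mol barrier above the separated molecules, in free energy (harmonic, 1 atm) at ωB97M-V/def2-TZVP//B3LYP-D3(BJ)/def2-SVP in the gas phase. The low-mode treatment gives a 37.7 kcal/mol barrier above the separated molecules, in free energy (low modes after Grimme, 1 atm) at ωB97M-V/def2-TZVP//B3LYP-D3(BJ)/def2-SVP in the gas phase.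

The standard state is the fixed concentration or pressure at which each dissolved species is counted when its free energy is quoted. Changing that state gives a 34.8 kcal/mol barrier above the separated molecules, in free energy (harmonic, 1 M) at ωB97M-V/def2-TZVP//B3LYP-D3(BJ)/def2-SVP in the gas phase. With the low-mode treatment, the same change gives a 35.8 kcal/mol barrier above the separated molecules, in free energy (low modes after Grimme, 1 M) at ωB97M-V/def2-TZVP//B3LYP-D3(BJ)/def2-SVP in the gas phase.

Now the geometries stay and the method changes. One set of structures, the saddle point and the minima on both sides as optimised at B3LYP-D3(BJ)/def2-SVP, gives a barrier in electronic energy above the separated molecules in the gas phase of 21.0 kcal/mol at B3LYP-D3(BJ)/def2-SVP, 21.8 kcal/mol at M06-2X/6-311+G(d,p), 20.2 kcal/mol at M06-2X/6-31G(d) and 22.0 kcal/mol at ωB97M-V/def2-TZVP. Set against the method that made the geometries, in electronic energy in the gas phase, the change from B3LYP-D3(BJ)/def2-SVP to M06-2X/6-311+G(d,p)//B3LYP-D3(BJ)/def2-SVP moves the barrier, counted from the separated molecules, by 0.8 kcal/mol: the two values count as about the same. Likewise, in electronic energy in the gas phase, the change from B3LYP-D3(BJ)/def2-SVP to M06-2X/6-31G(d)//B3LYP-D3(BJ)/def2-SVP moves the barrier, counted from the separated molecules, by 0.8 kcal/mol: the two values count as about the same.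

That leaves where the step leads. The path ends on a reaction energy that comes to 6.6 kcal/mol between the minima at the two ends of the path, in electronic energy at ωB97M-V/def2-TZVP//B3LYP-D3(BJ)/def2-SVP in the gas phase. The calculation also has a reaction energy that comes to 14.4 kcal/mol between the minima at the two ends of the path, in electronic energy at B3LYP-D3(BJ)/def2-SVP in the gas phase. The two sides stand at a reaction energy that comes to -4.9 kcal/mol between the separate, relaxed molecules of the two sides, in electronic energy at ωB97M-V/def2-TZVP//B3LYP-D3(BJ)/def2-SVP in the gas phase. The blind forecast of -6.0 kcal/mol for the reaction energy in electronic energy between the separate, relaxed molecules of the two sides at ωB97M-V/def2-TZVP//B3LYP-D3(BJ)/def2-SVP in the gas phase proved 1.1 kcal/mol too low, which counts as a hit.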